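For `FC(F)[C:10]1=[CH:3][C@@H:8]2[CH:4]=[CH:6][C@H:1]1[CH2:11][CH2:9]2>>FC(F)[c:10]1[cH:3][cH:8][cH:4][cH:6][cH:1]1.[CH2:11]=[CH2:9]`, which bonds have to be made and broken, and what is each molecule on the two sides?

C8-C9 and C1-C11 have to break, and every bond of the product side joins atoms already bonded in the reactant.

As drawn, from left to right, this step is a retro-Diels-Alder loss of an alkene from a bicyclooctadiene to an arene.

The reactant is a bicyclic diene with two bridgehead carbons, C8 and C1, each bearing one hydrogen. Three bridges link them. One bridge is C3 and C10, with C3-C10 drawn double; a second is C4 and C6, with C6-C4 drawn double; the third is the saturated pair C9 and C11, two methylene carbons joined by the single bond C11-C9. C10 carries the difluoromethyl group and stands next to C1, while C3 carries one hydrogen and stands next to C8.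

Two molecules stand on the product side. Ethene consists of C11 and C9, and C11-C9 rises to a double bond. Difluoromethylbenzene holds the six carbons C10, C3, C8, C4, C6 and C1 in one benzene ring. In this ring C8-C3, C8-C4, C10-C1 and C1-C6 gain double-bond character, and C3-C10 and C6-C4, drawn double in the reactant, become bonds of that ring. C8 and C1 have three carbon neighbours in the reactant and two in the product.

Each reaction energy is taken between the separate, relaxed molecules of the two sides; electronic energies in the gas phase are used throughout; one set of geometries, optimised at B3LYP-D3(BJ)/def2-SVP, serves both levels. From B3LYP-D3(BJ)/def2-SVP to B3LYP-D3(BJ)/def2-TZVP this step's reaction energy goes from -0.6 kcal/mol to -6.4 kcal/mol: a shift of -5.8 kcal/mol. In this class, with 149 steps counted, the shift has its median at -6.1 kcal/mol; -6.6 kcal/mol to -5.8 kcal/mol holds eight of ten; this step is among those counted and lies at the upper end of that span. Given a further step of the class, its reaction energy at B3LYP-D3(BJ)/def2-SVP less 6.1 kcal/mol stands for the one at B3LYP-D3(BJ)/def2-TZVP, usually to within 0.5 kcal/mol, that span's farthest reach from its median; such a margin covers the move from one level to the other and says nothing of the error left at the second. For this step the rule yields -0.6 kcal/mol less 6.1 kcal/mol, that is -6.7 kcal/mol; at B3LYP-D3(BJ)/def2-TZVP the calculation gives -6.4 kcal/mol, 0.3 kcal/mol away, inside the margin.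

How often such an estimate holds was counted on some computed cases of the class; for further cases it may hold less often.

This step's reaction energy is better taken from ωB97M-V/def2-TZVP, which on the same geometries gives +3.3 kcal/mol. In electronic energy the step is therefore uphill, not downhill.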